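`[H]/N=[C:2]([C:6](=O)[OH:8])/[C:5](C)=[CH:1]\C`

Let us start with the bonds. C1-H8 forms, O8-H8 breaks, and C6-C2 breaks. That is the whole ledger of bonds made and lost, and we can read it straight off `[H]/N=[C:2]([C:6](=O)[OH:8])/[C:5](C)=[CH:1]\C>>C[CH2:1][C:5](C)=[C:2]=N.O=[C:6]=[O:8]`.

Now we look at what is joined to what in `[H]/N=[C:2]([C:6](=O)[OH:8])/[C:5](C)=[CH:1]\C`. C2 is the imine carbon. It carries the carboxyl carbon C6 on one side and the alkene carbon C5 on the other. C6 bears O8, and O8 bears H8. C5 holds a methyl group and is doubly bonded to C1, which itself ends in a methyl group. We walk round: C1, C5, C2, C6, O8, H8, and then across to C1 again. At the saddle point the reacting atoms form a ring of six atoms, and every bond that changes lies on that ring.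

The rest is bookkeeping on the drawn structures. C5-C1 drops to a single bond. C2-C5 rises to a double bond. C6-O8 rises to a double bond. What leaves is `O=[C:6]=[O:8]`, and what stays is `C[CH2:1][C:5](C)=[C:2]=N`, where C1 has become a methylene carbon holding the former H8.

We need a convention here, and we say it once: unless something else is named, an energy here is an electronic energy at B3LYP-D3(BJ)/def2-SVP in the gas phase, and a barrier is counted from the minimum at the reactant end of the path. The saddle point and the minima on either side of it were optimised at that level, and every other level is a single point on those structures.

What do we want to know? How high is the climb at the geometry's own level? What does each of the other three levels make of the same climb? And what does each give for the reaction energy?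

We take the barriers as one set, and with the saddle point and the minima on both sides kept as optimised at B3LYP-D3(BJ)/def2-SVP, the barrier in electronic energy above the minimum at the reactant end of the path in the gas phase comes to 38.3 kcal/mol at B3LYP-D3(BJ)/def2-SVP, 38.2 kcal/mol at B3LYP/def2-SVP, 45.7 kcal/mol at M06-2X/def2-TZVP and 44.3 kcal/mol at ωB97M-V/def2-TZVP.

The reaction energies come next, in the same order of levels. At the geometry's own level the calculation yields a -4.7 kcal/mol reaction energy in electronic energy between the minima at the two ends of the path at B3LYP-D3(BJ)/def2-SVP in the gas phase. Leaving the dispersion term off, we get a -6.1 kcal/mol reaction energy in electronic energy between the minima at the two ends of the path at B3LYP/def2-SVP//B3LYP-D3(BJ)/def2-SVP in the gas phase. Next on the board we write a -5.6 kcal/mol reaction energy in electronic energy between the minima at the two ends of the path at M06-2X/def2-TZVP//B3LYP-D3(BJ)/def2-SVP in the gas phase. The fourth entry is a -4.6 kcal/mol reaction energy in electronic energy between the minima at the two ends of the path at ωB97M-V/def2-TZVP//B3LYP-D3(BJ)/def2-SVP in the gas phase.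

Now the shifts in the barrier, level by level. Set against B3LYP-D3(BJ)/def2-SVP, B3LYP/def2-SVP//B3LYP-D3(BJ)/def2-SVP moves the barrier, counted from the minimum at the reactant end of the path, by 0.1 kcal/mol, which counts as about the same, both in electronic energy in the gas phase. Set against B3LYP-D3(BJ)/def2-SVP, M06-2X/def2-TZVP//B3LYP-D3(BJ)/def2-SVP raises the barrier, counted from the minimum at the reactant end of the path, by 7.4 kcal/mol, both in electronic energy in the gas phase. Set against B3LYP-D3(BJ)/def2-SVP, ωB97M-V/def2-TZVP//B3LYP-D3(BJ)/def2-SVP raises the barrier, counted from the minimum at the reactant end of the path, by 6.0 kcal/mol, both in electronic energy in the gas phase.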